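I begin with the drawing: `c1c(OCc2ccccn2)ccc(C(=O)N(C[CH:7]=[CH2:8])c2c(cc(C)c([c:4]2)-c2[nH]c(C)nc2)C)c1>>c1nc(C)[nH]c1-c1[c:4]2c(c(C)cc1C)N(C[CH:7][CH2:8]2)C(=O)c1ccc(cc1)OCc1ncccc1`

I read the groups around the reacting atoms. C4 is the radical carbon of the aryl ring, and it carries no hydrogen. One ring neighbour of C4 bears the methylimidazole ring. The other ring neighbour bears an amide nitrogen. That nitrogen also carries the allyl group. In the allyl group, C7 is the inner alkene carbon, with one hydrogen, and C8 is the outer alkene carbon, a methylene end.

The drawing shows a six-membered ring closure by an aryl radical on an allyl group.

Now the bonds. I name what the two drawings demand. C8-C4 is the new bond. C8-C7 turns into a single bond. In the product, C7 carries the radical. I take these two bonds and ask about each. How far apart are C8 and C4 at the saddle? How much has C8-C7 stretched there? What is the barrier? Where does the step finish?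

I go to the forming bond. The computation yields C8-C4 of length 2.30 Å in the transition state. Against that I set C8-C4 measuring 1.51 Å at the path's end.

The alkene bond comes next. I line up its three pictures: C8-C7 measuring 1.33 Å in the path's first minimum, C8-C7 measuring 1.35 Å in the transition structure and C8-C7 measuring 1.49 Å at the path's end.

That settles the geometry, and I move on to the energy. One note on the convention: gas-phase free energy (Grimme's treatment of low modes, at 298 K and 1 atm) is meant, measured from the minimum on the reactant side.

Both geometries and energies were obtained with the neural network potential OrbMol v2.

The step needs a barrier of 6.6 kcal/mol. The barrier is that of one starting conformer.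

One question remains, the balance of the whole step. I get a -35.6 kcal/mol reaction energy from one end of the path to the other. The potential approximates ωB97M-V with def2-TZVPD.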